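The forecaster thought first of a shift of the carboxyl carbon across a three-carbon unit. The structures allow that reading. In `C[C@@H:9]([C:3](=O)O)/[C:4](N)=[CH:8]/N` the carboxyl carbon C3 sits on C9, which also carries a methyl group. C9 is joined to C4, and C4 bears an amino group and a double bond to C8, which bears the other amino group. In `C/[CH:9]=[C:4](/N)[C@@H:8](N)[C:3](=O)O` the carboxyl group stands on C8. So C9-C3 breaks and C3-C8 forms. C9-C4 rises to a double bond, and C4-C8 drops to a single bond. The four reacting atoms C3, C9, C4 and C8 close a ring at the transition state.

What would somebody with nothing but these drawings say about the height of the climb? The forecaster reasoned that a migrating carbon could not keep good overlap with both ends of the three-carbon unit at once, so it expected such a shift to be hard. It thought that the two amino groups might let the carbon framework bear positive charge while the carboxyl fragment passes across. That polarisation was expected to ease the shift, but the forecaster judged that separating charge without a surrounding medium would be costly. The barrier was therefore expected to stay high.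

And where along the way would the saddle point lie? The forecaster reasoned that reactant and product should differ little in stability, since in its view the carboxyl group sits on a saturated carbon next to the alkene on both sides and the amino groups keep their places. It expected a saddle point of almost symmetric build, central in position. The two partial bonds should then be alike in length, stretched as the forecaster thought usual for a carbon bridging the ends of such a unit, with the breaking bond guessed slightly the longer.

What has to be known to test this? To begin with, the geometry at the saddle point. How far is C3 from its new partner? The optimised structure shows a C3-C8 distance of 1.71 Å at the transition state, against a C3-C8 distance of 1.53 Å at the product end of the path. The blind forecast of 2.15 Å for C3-C8 at the transition state was 0.44 Å too long. How far has C3 moved from its old partner? Here the starting value is a C9-C3 distance of 1.52 Å at the reactant end of the path, and the saddle point has a C9-C3 distance of 1.72 Å at the transition state. On this second distance, the forecast of 2.20 Å for C9-C3 was 0.48 Å too long.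

Distances alone do not tell how much bonding is left or made. For that a convention is needed: charges are IAO charges and bond orders are Wiberg bond orders in the IAO basis, at B3LYP-D3(BJ)/def2-SVP. With it, the carboxyl carbon is tied to the framework by a bond order of 0.68 for C3-C8 at the transition state and a bond order of 0.69 for C9-C3. Inside the framework the calculation finds a bond order of 1.07 for C9-C4 and a bond order of 1.04 for C4-C8. Counted as progress, C3-C8 has made 74% of its change in bond order, while C9-C3 has made 27% of its change in bond order. The mean is the figure that speaks to position: on average the two forming and breaking bonds stand at 51% of their change in bond order. As to where the saddle point lies, the blind forecast that the transition state would be central holds: this is a central transition state.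

Is this really one motion of C3 between the two ends? The saddle point has a single imaginary frequency of 636i cm-1, and the path has a single stage.

That leaves the energy. A number of that kind needs its frame: energies are given in electronic energy at ωB97M-V/def2-TZVP//B3LYP-D3(BJ)/def2-SVP in the gas phase, unless something else is named, and a barrier is counted from the minimum at the reactant end of the path. What do the two ends of the path differ by? They are separated by a reaction energy of 3.8 kcal/mol in electronic energy between the minima at the two ends of the path at ωB97M-V/def2-TZVP//B3LYP-D3(BJ)/def2-SVP in the gas phase. At this level, reactant and product differ more in stability than the forecaster expected. How high is the climb? The shift of C3 costs a barrier of 54.5 kcal/mol in electronic energy above the minimum at the reactant end of the path at ωB97M-V/def2-TZVP//B3LYP-D3(BJ)/def2-SVP in the gas phase. Regarding that height, the blind forecast of 40.0 kcal/mol for the barrier in electronic energy above the minimum at the reactant end of the path at ωB97M-V/def2-TZVP//B3LYP-D3(BJ)/def2-SVP in the gas phase was 14.5 kcal/mol too low.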